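The forecaster thought of the vacant orbital on boron the moment it saw the structures. I put those structures down: `C[C:7]1=[CH:4][C@H:3]([B:9]2OCCO2)[CH:6]=[CH:8]1>>C[C:7]1=[CH:8][C@@H:6]([B:9]2OCCO2)[CH:3]=[CH:4]1`. I read them atom by atom. The carbon ring has five members. The ester ring on boron has five members too. A methyl group sits on C7. On the left, B9 sits on C3. On the right, B9 sits on C6. C3 and C6 are directly bonded, so boron has a neighbouring carbon to reach. B9-C3 breaks. B9-C6 forms. C3-C4 rises to a double bond, and so does C8-C7. C6-C8 drops to a single bond, and so does C7-C4.

As drawn, from left to right, this step is a [1,5]-sigmatropic shift of a boryl group around a cyclopentadiene ring.

The two sides of this step are mirror images of one molecule, which a drawing without stereo marks does not show: the step is degenerate.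

Now I follow the forecaster. It reasoned that the vacant orbital would let boron bridge C3 and C6. The forecaster judged that a migrating group with such an orbital would move easily. The forecaster argued that the ester oxygens would feed that orbital and raise the barrier. The ring should hold the two carbons close and keep that penalty moderate. The forecaster thought the methyl group on C7 would disturb the balance only slightly. A concerted shift with nearly equal ends should have a nearly symmetric saddle point. The forecaster pictured boron at almost equal distances from C3 and C6. It expected a central transition state. It expected the breaking bond to C3 to be slightly longer than the forming bond to C6. Each should be stretched beyond a normal boron-carbon single bond. It guessed a figure for the barrier from these opposing effects.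

Now I turn to the calculation. I start with the saddle point itself, which has a single imaginary frequency of 382i cm-1. The path runs in one stage. I also check the motion of boron in that mode. Of the stretching of the two forming and breaking bonds in the imaginary mode, B9-C6 makes up 52%. Of the stretching of the two forming and breaking bonds in the imaginary mode, B9-C3 makes up 48%.

Next I take the bond that breaks. The optimised reactant has B9-C3 at 1.58 Å at the reactant end of the path. At the saddle point I find B9-C3 at 1.76 Å at the transition state. The forecast of 1.92 Å for B9-C3 is 0.16 Å longer than the calculated value.

I move on to the bond that forms. The optimised product has B9-C6 at 1.58 Å at the product end of the path. At the saddle point I find B9-C6 at 1.77 Å at the transition state. The forecast of 1.88 Å for B9-C6 is 0.11 Å longer than the calculated value and counts as a hit. I set the two side by side. B9-C6 at the transition state, 1.77 Å, and B9-C3, 1.76 Å, are about the same.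

Lengths are settled, so I ask how far each bond has come. By bond order is meant the Wiberg bond order in the IAO basis, by charge the IAO charge. For boron I find B9-C6 with a bond order of 0.51 at the transition state and B9-C3 with a bond order of 0.53. Around the ring I find C3-C4 with a bond order of 1.29 and C6-C8 with a bond order of 1.30. The ring also has C8-C7 with a bond order of 1.42 and C7-C4 with a bond order of 1.43. B9-C6 has covered 54% of the way to its product bond order. B9-C3 has covered 44% of the way to its product bond order. The two forming and breaking bonds have made 49% of their change in bond order on average. The blind forecast that the transition state would be central holds: this is a central transition state.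

That leaves the energies. Here the level is B3LYP-D3(BJ)/def2-SVP in the gas phase, energies are told in free energy (harmonic, 1 M) and a barrier is measured from the reactant at its lowest located minimum, save where something else is named. I begin with the two ends, and I note a 0.0 kcal/mol reaction energy at B3LYP-D3(BJ)/def2-SVP in the gas phase, in free energy (harmonic, 1 M), between the reactant and the product, each at its lowest located minimum.

Now the climb. I try a polar continuum first. Going from the gas phase to the SMD (solvation model based on density) continuum model of acetonitrile at B3LYP-D3(BJ)/def2-SVP, in electronic energy, moves the barrier, counted from the reactant at its lowest located minimum, by 0.6 kcal/mol: the two values count as about the same. I try toluene next. Going from the gas phase to the SMD (solvation model based on density) continuum model of toluene at B3LYP-D3(BJ)/def2-SVP, in electronic energy, moves the barrier, counted from the reactant at its lowest located minimum, by 0.3 kcal/mol: the two values count as about the same.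

I go through the other functionals and basis sets one at a time. One entry is a 15.9 kcal/mol barrier at B3LYP-D3(BJ)/def2-TZVP//B3LYP-D3(BJ)/def2-SVP in the gas phase, in free energy (harmonic, 1 M), above the reactant at its lowest located minimum. Another is a 13.3 kcal/mol barrier at M06-2X/6-311+G(d,p)//B3LYP-D3(BJ)/def2-SVP in the gas phase, in free energy (harmonic, 1 M), above the reactant at its lowest located minimum. A third is a 10.8 kcal/mol barrier at PBE0-D3(BJ)/def2-SVP//B3LYP-D3(BJ)/def2-SVP in the gas phase, in free energy (harmonic, 1 M), above the reactant at its lowest located minimum. I finish with the barrier I came for, and the calculation gives a 14.1 kcal/mol barrier at B3LYP-D3(BJ)/def2-SVP in the gas phase, in free energy (harmonic, 1 M), above the reactant at its lowest located minimum. The blind forecast of 21.0 kcal/mol for the barrier in free energy (harmonic, 1 M) above the reactant at its lowest located minimum at B3LYP-D3(BJ)/def2-SVP in the gas phase lies 6.9 kcal/mol over the calculated value.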